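As drawn, the diene `[CH2:4]=[CH:8]/[CH:2]=[CH:9]/[N+](=O)[O-]` carries a nitro group on C9, while its other terminus, C4, is an unsubstituted methylene end. The alkene partner `O=C/[CH:7]=[CH:6]/C(F)(F)F` bears an aldehyde group on C7 and a trifluoromethyl group on C6. In the product `O=C[C@@H:7]1[CH2:4][CH:8]=[CH:2][C@@H:9]([N+](=O)[O-])[C@H:6]1C(F)(F)F` the bonds C4-C7 and C9-C6 are new bonds, and C8-C2 rises to a double bond, while C4-C8, C2-C9 and C7-C6 drop to single bonds. The nitro-bearing carbon and the trifluoromethyl-bearing carbon thus become neighbours in a six-membered carbocycle.

The forecaster reasoned that all three substituents pull electron density out of their own partner. It reasoned that neither molecule could then serve as a good donor, so the orbital pairing should be weak and the barrier should lie above that of an unsubstituted pair. The forecaster thought that bringing the trifluoromethyl group toward the nitro group would add a further cost at the saddle point. For the reaction energy, the forecaster argued that exchanging two pi bonds for two sigma bonds should release much energy. It expected this release to be trimmed by the lost conjugation of the nitro group and the aldehyde, and by three substituents on adjacent saturated carbons.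

A convention is needed for the energies: what follows is electronic energy at ωB97M-V/def2-TZVP on geometries from B3LYP-D3(BJ)/def2-SVP in the gas phase wherever nothing else is named, with each barrier counted from the separated molecules. For the exo saddle point, whose reacting atoms form a ring of six, the calculation gives a barrier of 17.6 kcal/mol in electronic energy above the separated molecules at ωB97M-V/def2-TZVP//B3LYP-D3(BJ)/def2-SVP in the gas phase. On the height of the climb, the blind forecast of 26.0 kcal/mol for the barrier in electronic energy above the separated molecules at ωB97M-V/def2-TZVP//B3LYP-D3(BJ)/def2-SVP in the gas phase came out 8.4 kcal/mol too high. The two sides of the equation are separated by a reaction energy in electronic energy between the separate, relaxed molecules of the two sides at ωB97M-V/def2-TZVP//B3LYP-D3(BJ)/def2-SVP in the gas phase that comes to -44.4 kcal/mol. The blind forecast of -31.0 kcal/mol for the reaction energy in electronic energy between the separate, relaxed molecules of the two sides at ωB97M-V/def2-TZVP//B3LYP-D3(BJ)/def2-SVP in the gas phase came out 13.4 kcal/mol too high.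

The same saddle point can be quoted in other kinds of energy. As a beginning, going from electronic energy to electronic energy with zero-point energy at B3LYP-D3(BJ)/def2-SVP in the gas phase raises the barrier, counted from the separated molecules, by 1.8 kcal/mol. Next, going from electronic energy to enthalpy at B3LYP-D3(BJ)/def2-SVP in the gas phase moves the barrier, counted from the separated molecules, by 0.9 kcal/mol, which counts as about the same. The free energy is a different matter: going from electronic energy to free energy (harmonic, 1 atm) at B3LYP-D3(BJ)/def2-SVP in the gas phase raises the barrier, counted from the separated molecules, by 16.1 kcal/mol. The treatment of low modes after Grimme places each vibration's entropy between that of a harmonic oscillator and that of a free rotor, the closer to the rotor the softer the vibration, while zero-point energy and enthalpy stay harmonic. With this treatment, going from electronic energy to free energy (low modes after Grimme, 1 atm) at B3LYP-D3(BJ)/def2-SVP in the gas phase raises the barrier, counted from the separated molecules, by 16.6 kcal/mol. Changing the standard state as well leads to a barrier of 32.3 kcal/mol in free energy (low modes after Grimme, 1 M) above the separated molecules at ωB97M-V/def2-TZVP//B3LYP-D3(BJ)/def2-SVP in the gas phase.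

There remains the starting point of the count. Taking the other zero, one obtains a barrier of 19.4 kcal/mol in electronic energy above the complex of the two partners at ωB97M-V/def2-TZVP//B3LYP-D3(BJ)/def2-SVP in the gas phase. In the corresponding free energy the computed value is a barrier of 22.6 kcal/mol in free energy (low modes after Grimme, 1 M) above the complex of the two partners at ωB97M-V/def2-TZVP//B3LYP-D3(BJ)/def2-SVP in the gas phase. On the geometry level itself, counted from the complex of the two partners the barrier in electronic energy at B3LYP-D3(BJ)/def2-SVP in the gas phase is 6.6 kcal/mol higher than counted from the separated molecules. The depth of the complex is no sharp number here: in a double-zeta basis close partners borrow each other's basis functions, and that lowers both the complex and the transition state by a few kcal/mol against the separated molecules.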